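On the left of `FC(F)[C:7]#[N+:6][S-:1].C/[CH:2]=[N:9]/c1ccc([N+](=O)[O-])cc1>>C[C@H:2]1[C:7](C(F)F)=[N:6][S:1][N:9]1c1ccc([N+](=O)[O-])cc1`, C7 carries a difluoromethyl group and a triple bond to N6, and N6 carries S1. N6 bears a formal positive charge and S1 a formal negative one. In the second molecule, C2 carries a methyl group and a hydrogen, and N9 carries a para-nitrophenyl ring. Two bonds form, C7-C2 and S1-N9. C2-N9 drops to a single bond, and C7-N6 drops to a double bond. The product holds a five-membered ring that contains one sulfur and two nitrogen atoms. The step drawn here, read from left to right, is a 1,3-dipolar cycloaddition of a nitrile sulfide to an imine. This way round is one of two ways in which these two partners could add; calculation alone does not settle which way such partners take in an experiment. How high does the saddle point of this step stand above the separated molecules? How does that height read in each kind of energy?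

Unless something else is named, barriers are counted from the separated molecules and given in electronic energy, in the gas phase, at ωB97M-V/def2-TZVP//B3LYP-D3(BJ)/def2-SVP. In the calculation, the saddle point carries a barrier of 13.6 kcal/mol in electronic energy above the separated molecules at ωB97M-V/def2-TZVP//B3LYP-D3(BJ)/def2-SVP in the gas phase. Zero-point energy enters next, and the same saddle point then shows a barrier of 14.6 kcal/mol in electronic energy with zero-point energy above the separated molecules at ωB97M-V/def2-TZVP//B3LYP-D3(BJ)/def2-SVP in the gas phase. The enthalpy of activation is the heat taken up at constant pressure in carrying the reactants to the transition state. Enthalpy brings a barrier of 14.1 kcal/mol in enthalpy above the separated molecules at ωB97M-V/def2-TZVP//B3LYP-D3(BJ)/def2-SVP in the gas phase. The barrier, counted from the separated molecules, moves by 0.5 kcal/mol when enthalpy takes the place of electronic energy at B3LYP-D3(BJ)/def2-SVP in the gas phase: the two values count as about the same. Free energy comes next, first with harmonic vibrations and a standard state of fixed pressure. This treatment yields a barrier of 27.6 kcal/mol in free energy (harmonic, 1 atm) above the separated molecules at ωB97M-V/def2-TZVP//B3LYP-D3(BJ)/def2-SVP in the gas phase. The barrier, counted from the separated molecules, rises by 14.0 kcal/mol when free energy (harmonic, 1 atm) takes the place of electronic energy at B3LYP-D3(BJ)/def2-SVP in the gas phase. Low modes handled after Grimme lead to a barrier of 28.8 kcal/mol in free energy (low modes after Grimme, 1 atm) above the separated molecules at ωB97M-V/def2-TZVP//B3LYP-D3(BJ)/def2-SVP in the gas phase. Under the molar standard state, harmonic modes yield a barrier of 25.7 kcal/mol in free energy (harmonic, 1 M) above the separated molecules at ωB97M-V/def2-TZVP//B3LYP-D3(BJ)/def2-SVP in the gas phase. The molar standard state with the Grimme treatment leads to a barrier of 26.9 kcal/mol in free energy (low modes after Grimme, 1 M) above the separated molecules at ωB97M-V/def2-TZVP//B3LYP-D3(BJ)/def2-SVP in the gas phase.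

Where does the step lead? The step has a -37.8 kcal/mol reaction energy in electronic energy between the minima at the two ends of the path at ωB97M-V/def2-TZVP//B3LYP-D3(BJ)/def2-SVP in the gas phase. The path has a -27.8 kcal/mol reaction energy in electronic energy between the minima at the two ends of the path at B3LYP-D3(BJ)/def2-SVP in the gas phase.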